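`C[NH:6]CC(=O)O.[O:3]=[N:4][NH2:2]`

Question: what does exchanging the carboxymethyl group on N6 for a hydroxy group do to the barrier for adding the amine across the nitroso group of `NN=O`?

The structures as drawn come first. In the carboxymethyl member, `C[NH:6]CC(=O)O.[O:3]=[N:4][NH2:2]>>C[N:6](CC(=O)O)[N:4]([OH:3])[NH2:2]`, N6 carries a methyl group, H6 and a methylene group that bears the carboxylic acid. In the hydroxy member, `C[NH:6]O.[O:3]=[N:4][NH2:2]>>C[N:6](O)[N:4]([OH:3])[NH2:2]`, the oxygen of the hydroxy group is bonded to N6 itself. The varied group therefore stands on an atom that takes part in two of the changing bonds. In both members N4-N6 forms, O3-H6 forms and N6-H6 breaks, and four of the named atoms make up the ring at the transition state, with the amino nitrogen N2 outside it.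

The forecaster reasoned that the acid group, one saturated carbon away, would dampen the nucleophilicity of N6 without helping the transfer of H6. It also expected the acid group to bind the partner in the reactant complex, and it thought that part of this stabilisation would be lost on the way up. For the hydroxy group the forecaster argued that the neighbouring oxygen lone pairs would make N6 a stronger nucleophile, and that the same oxygen would let H6 leave with greater ease. The forecaster concluded that the hydroxy member would have the lower barrier.

For all that follows, energies are given in electronic energy at ωB97M-V/def2-TZVP//B3LYP-D3(BJ)/def2-SVP in the gas phase, unless something else is named, and a barrier is counted from the complex of the two partners. The blind forecast that the hydroxy member would have the lower barrier holds: the barrier in electronic energy above the complex of the two partners at ωB97M-V/def2-TZVP//B3LYP-D3(BJ)/def2-SVP in the gas phase for the hydroxy member, 59.5 kcal/mol, is lower than that for the carboxymethyl member, 61.2 kcal/mol. On the size of the difference, the blind forecast of 4.0 kcal/mol for the gap by which the hydroxy member would lie below the other, both barriers taken in electronic energy above the complex of the two partners at ωB97M-V/def2-TZVP//B3LYP-D3(BJ)/def2-SVP in the gas phase, came out 2.3 kcal/mol too large. Stated from one member to the other, the barrier in electronic energy above the complex of the two partners at ωB97M-V/def2-TZVP//B3LYP-D3(BJ)/def2-SVP in the gas phase of the carboxymethyl member lies 1.7 kcal/mol above that of the hydroxy member.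

Next come the two transition states, where charges are IAO charges and bond orders are Wiberg bond orders in the IAO basis, at B3LYP-D3(BJ)/def2-SVP. The group stands on N6. The bond to ask about at the start is the new nitrogen-nitrogen bond: the share of its change in bond order that N4-N6 has made at the transition state of the carboxymethyl member, 58%, is larger than the share of its change in bond order that N6-N4 has made at the transition state of the hydroxy member, 46%. For the hydrogen arriving at oxygen, the share of its change in bond order that H6-O3 has made at the transition state of the hydroxy member, 50%, and the share of its change in bond order that O3-H6 has made at the transition state of the carboxymethyl member, 55%, are about the same. Within each member the bonds can be set against one another: at the transition state of the carboxymethyl member, N4-N6, O3-H6 and N6-H6 are about equally far along, and N6-N4, H6-O3 and N6-H6 are about equally far along at the transition state of the hydroxy member. As for the place on the path, the transition state is central in both members.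

The charges on the ring atoms are taken in turn. At the substituted nitrogen, the charge on N6 at the transition state of the carboxymethyl member, -0.25 e, is more negative than that at the transition state of the hydroxy member, -0.15 e. At its new bonding partner, the charge on N4 at the transition state of the hydroxy member, 0.08 e, and that at the transition state of the carboxymethyl member, 0.07 e, are about the same. For the migrating hydrogen, the charge on H6 at the transition state of the hydroxy member, 0.30 e, and that at the transition state of the carboxymethyl member, 0.30 e, are about the same, and for the oxygen that receives it, the charge on O3 at the transition state of the hydroxy member, -0.49 e, and that at the transition state of the carboxymethyl member, -0.47 e, are about the same.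

There remains where the step ends: the reaction energy in electronic energy between the minima at the two ends of the path at ωB97M-V/def2-TZVP//B3LYP-D3(BJ)/def2-SVP in the gas phase for the hydroxy member, 16.7 kcal/mol, is lower than that for the carboxymethyl member, 24.9 kcal/mol.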